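The groups on the reacting atoms are the first thing to read off this drawing: `COc1ccc([C:8]2=[N:4][C@@H:6](C)[CH2:7]2)cc1>>COc1ccc([C:8](/[N:4]=[CH:6]/C)=[CH2:7])cc1`. As drawn, from left to right, this step is a four-electron ring opening of a 1-azetine.

What does the ring look like? The reactant holds a four-membered ring of one nitrogen and three carbons, with one double bond inside it. That double bond is C8-N4.

What does C8 carry? Its one substituent outside the ring is an aryl group: a benzene ring with a methoxy group para to the point of attachment. The oxygen of that methoxy group stands at the far end of the benzene ring from C8.

What stands at the other ring atoms? N4 bears no substituent and is bonded to C8 and C6 alone. C6 bears a methyl group and one hydrogen, and it is the one stereocentre of the reactant, drawn with a defined configuration. C7 is a methylene carbon with two hydrogens, linked to C6 and C8.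

Which bonds change? C7-C6 breaks. C7-C8 rises to a double bond. N4-C6 rises to a double bond. C8-N4 drops to a single bond. No hydrogen changes its atom, and reactant and product are isomers.

What is new in the product? The product `[CH2:7]=[C:8](/[N:4]=[CH:6]/C)c1ccc(OC)cc1` is an open chain, and the benzene ring is the one ring left in it. C7 is now a terminal methylene end on C8, which still bears the aryl group. C6 is now an imine carbon with its methyl group and one hydrogen, and the stereocentre is gone.

Gas phase, electronic energies, barriers from the reactant at its lowest located minimum; the geometries come from B3LYP-D3(BJ)/def2-SVP. At B3LYP/def2-SVP this step's barrier is 32.7 kcal/mol, at B3LYP-D3(BJ)/def2-SVP 32.4 kcal/mol: a move by -0.3 kcal/mol. Among the 328 steps of its class computed alike the median move is -0.3 kcal/mol; between -1.3 kcal/mol and +0.3 kcal/mol lie eight of ten: this step lies inside that span. A small median move, -0.3 kcal/mol: on a next step of this class computed alike allow for 1.0 kcal/mol around the barrier at B3LYP/def2-SVP with the median added: so near the sum came to the barrier at B3LYP-D3(BJ)/def2-SVP in eight of ten or more of these steps. For this step too the sum came within the allowance: 32.4 kcal/mol, 0.0 kcal/mol from its barrier at B3LYP-D3(BJ)/def2-SVP.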